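Notes to self on one forecast. What the forecaster could see: the structures, the bonds that change, the level and the medium. What it could not see: any number from the calculation. Everything it named had to come from the drawing.

The step as drawn: `C=C[N:7]=[N+:4]=[N-:6].C[C:8](Oc1ccccc1)=[CH2:1]>>C=C[N:7]1[N:4]=[N:6][CH2:1][C@:8]1(C)Oc1ccccc1`. As drawn, from left to right, this step is a 1,3-dipolar cycloaddition of an azide to an alkene. Partner A is `C=C[N:7]=[N+:4]=[N-:6]`, which bears N4, N6 and N7, and partner B is `[CH2:1]=[C:8](C)Oc1ccccc1`, which bears C1 and C8.

Reading the labels: N7 carries the vinyl group, N4 is the middle nitrogen and N6 is the terminal one. C1 is the bare methylene end of the alkene, and C8 carries the methyl group and the phenoxy group. Two bonds form, N7-C8 and N6-C1, and these close a ring of five atoms: N7, N4, N6, C1 and C8. In the drawn product N7-N4 drops to a single bond, and C8-C1 drops to a single bond as well.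

The forecaster reasoned that the phenoxy oxygen would push density toward C1. It expected C8 to take on positive character as a result. It reasoned that partner B would be the donor and partner A the acceptor. The forecaster judged that this electronic match should help the barrier. It thought that the two substituents on C8 and the lost conjugation of the oxygen with the alkene would add to the cost.

For the geometry, N6-C1 should be the shorter and more advanced bond, since it would join the nucleophilic end of the alkene to the terminal nitrogen. N7-C8 was expected to be the longer bond, since it would form at the carbon with the cationic character. The forecaster pictured both bonds as still long against their product values. It also expected the bond orders inside both partners to have shifted noticeably by then. The forecaster concluded that the transition state should sit in the middle of the path.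

Now the energies. Energies are given in electronic energy at ωB97M-V/def2-TZVP//B3LYP-D3(BJ)/def2-SVP in the gas phase and a barrier is counted from the separated molecules, unless something else is named. Between the two ends of the step lies a reaction energy that comes to -31.6 kcal/mol in electronic energy between the separate, relaxed molecules of the two sides at ωB97M-V/def2-TZVP//B3LYP-D3(BJ)/def2-SVP in the gas phase. A first figure for the climb is a barrier of 12.6 kcal/mol in electronic energy above the separated molecules at B3LYP-D3(BJ)/def2-SVP in the gas phase. The second figure, the one to carry forward, is a barrier of 20.0 kcal/mol in electronic energy above the separated molecules at ωB97M-V/def2-TZVP//B3LYP-D3(BJ)/def2-SVP in the gas phase. The blind forecast of 19.0 kcal/mol for the barrier in electronic energy above the separated molecules at ωB97M-V/def2-TZVP//B3LYP-D3(BJ)/def2-SVP in the gas phase turned out 1.0 kcal/mol too low, which counts as a hit.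

Next, what each molecule pays to reach the shape of the transition state. The electronic distortion energy of partner A at B3LYP-D3(BJ)/def2-SVP in the gas phase, 24.3 kcal/mol, is larger than that of partner B, 8.5 kcal/mol. Opposite that stands an electronic interaction energy of -20.3 kcal/mol between the two distorted partners at the transition state at B3LYP-D3(BJ)/def2-SVP in the gas phase.

Then the frontier orbitals. Partner A has the HOMO of partner A at -6.6 eV at B3LYP-D3(BJ)/def2-SVP and the LUMO of partner A at -1.1 eV at B3LYP-D3(BJ)/def2-SVP. Partner B has the HOMO of partner B at -6.3 eV at B3LYP-D3(BJ)/def2-SVP and the LUMO of partner B at -0.4 eV at B3LYP-D3(BJ)/def2-SVP. Crossing between the two, the gap from the HOMO of partner B to the LUMO of partner A at B3LYP-D3(BJ)/def2-SVP, 5.2 eV, is smaller than the gap from the HOMO of partner A to the LUMO of partner B at B3LYP-D3(BJ)/def2-SVP, 6.2 eV.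

Now the geometry of the transition state, starting with the bond at the methylene end. The optimised structure has N6-C1 at 2.05 Å at the transition state. The forecast of 2.15 Å for N6-C1 turned out 0.10 Å too long, which counts as a hit. The other new bond comes with N7-C8 at 2.29 Å. The forecast of 2.45 Å for N7-C8 turned out 0.16 Å too long. For scale, the ring carries N6-C1 at 1.47 Å at the product end of the path and N7-C8 at 1.46 Å.

Seeing how far these bonds have come takes bond orders and charges. The charges are IAO charges and the bond orders are of Wiberg's kind, in the IAO basis, at B3LYP-D3(BJ)/def2-SVP. Across the pair of molecules, partner B has given up 0.19 e of charge at the transition state, and partner A has taken up 0.19 e of charge at the transition state. The two new bonds stand with N6-C1 with a bond order of 0.42 at the transition state and N7-C8 with a bond order of 0.23. Inside the partners the calculation has N7-N4 with a bond order of 1.35, C8-C1 with a bond order of 1.44 and N4-N6 with a bond order of 2.06. N6-C1 has covered 42% of the way to its product bond order, and N7-C8 has covered 24% of the way to its product bond order. On average the two forming bonds stand at 33% of their change in bond order. The pair of new bonds carries a synchronicity of 0.73 at the transition state. Along the path N6-C1 changes before N7-C8, and the path has a single stage.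

Where on the path does the transition state stand? The blind forecast that the transition state would be central does not hold: this is an early transition state.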